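`C/[N:4]=[N+:9](\C)[N-:1]C(=O)C(F)(F)F.COC[CH:8]=[CH2:5]>>COC[C@H:8]1[N:1](C(=O)C(F)(F)F)[N:9](C)[N:4](C)[CH2:5]1`

`C/[N:4]=[N+:9](\C)[N-:1]C(=O)C(F)(F)F.C[CH:8]=[CH2:5]>>C[N:4]1[N:9](C)[N:1](C(=O)C(F)(F)F)[C@@H:8](C)[CH2:5]1`

The two reactions drawn here belong to one class: read from left to right, each is a 1,3-dipolar cycloaddition of an azimine to an alkene.

One change separates the two: C8 of the alkene carries a methoxymethyl group in the methoxymethyl member and a methyl group in the methyl member. Everything else in the drawings is shared. In the methoxymethyl member the group runs from C8 to a methylene carbon, then an oxygen, then a methyl carbon, and the alkene is allyl methyl ether. In the methyl member the group is a single carbon, and the alkene is propene. In both, C5 is the other end of the double bond, a terminal methylene.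

The other partner is the same azimine in both members, a chain of three nitrogens: N4, N9, N1. N4 has a methyl group and a double bond to N9. N9 has a methyl group and a formal plus charge. N1 has a formal minus charge and carries a trifluoroacetyl group.

Two bonds form: N4-C5 and N1-C8. N4-N9 drops to a single bond, and so does C5-C8. No bond breaks outright. C8 is an end of the new N1-C8 bond, and the changed group sits directly on it.

Each product is a five-membered ring of N1, N9, N4, C5 and C8, with no formal charges. N1 keeps the trifluoroacetyl group, N4 and N9 keep their methyl groups, C5 is a ring methylene, and C8 is a stereocentre bearing the varied group, drawn as one configuration.

Two barriers that lie 1.0 kcal/mol or less apart count as too close to call; the geometries come from B3LYP-D3(BJ)/def2-SVP for both kinds of energy, the harmonic frequencies from the same level; the numbers compared are barriers at B3LYP-D3(BJ)/def2-SVP in the gas phase; both members' barriers are counted from the separated molecules; for the free energies every molecule counts as an ideal gas at 1 atm and 298.15 K; two freely moving molecules have become one body at the saddle point, which trades translation and rotation for vibration, and the free energy counts this trade where the electronic energy does not.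

The methoxymethyl member comes to a barrier of 2.7 kcal/mol in electronic energy, the methyl member to one of 5.0 kcal/mol; the gap is 2.3 kcal/mol, and the lower barrier is the methoxymethyl member's.

The methoxymethyl member's barrier stands at 19.0 kcal/mol and the methyl member's at 20.1 kcal/mol in free energy; the gap is 1.1 kcal/mol, and the lower barrier is the methoxymethyl member's.

The change from electronic energy to free energy moves the methoxymethyl member's barrier by +16.3 kcal/mol and the methyl member's by +15.1 kcal/mol: the gap (the methyl member's barrier less the methoxymethyl member's) goes from +2.3 kcal/mol to +1.1 kcal/mol and so moves by 1.2 kcal/mol.

Taking the counted pairs of the class together, 189 pairs of 162 reactions, barriers move by 15.6 kcal/mol in the median, gaps by 0.5 kcal/mol, each taken without its sign; in eight of ten pairs the gap moves by 1.0 kcal/mol at most; among the 117 pairs with a called gap in electronic energy the order is the same in free energy for 98, the other way round for none and too close to call for 19; this pair is one of those counted.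

With a further pair of the class in view, the estimate of the gap in free energy is the gap in electronic energy, to within 1.0 kcal/mol in eight cases of ten; a single barrier is another matter: its median move, 15.6 kcal/mol, is at least twice the gap's, 0.5 kcal/mol; what is counted is what the change of the kind of energy does to a pair's gap, not the error of the harmonic treatment.

Here the gap moves by 1.2 kcal/mol, which is beyond the allowance of 1.0 kcal/mol; the order of the two holds, with the methoxymethyl member the lower in electronic energy as in free energy.

How often such an estimate holds was counted on some computed cases of the class; for further cases it may hold less often.

On the same geometries the more reliable ωB97M-V/def2-TZVP gives electronic barriers of 10.4 kcal/mol for the methoxymethyl member and 12.1 kcal/mol for the methyl member.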